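Let us start with what the forecaster has in front of it and what is hidden from it. It sees the two drawn molecules, the product, the list of bonds that change, and the question asked. It sees no geometry of the saddle point, no energy, no orbital. The whole reaction on the board is `C/[N+:9]([CH2-:6])=[CH:5]\C#N.C/[CH:1]=[CH:3]/[N+](=O)[O-]>>C[N:9]1[CH2:6][C@@H:1](C)[C@H:3]([N+](=O)[O-])[C@@H:5]1C#N`. To fix names, partner A is `[CH2-:6]/[N+:9](C)=[CH:5]/C#N`, which bears C5, C6 and N9, and partner B is `C/[CH:1]=[CH:3]/[N+](=O)[O-]`, which bears C1 and C3. In partner A the drawing puts a formal negative charge on the methylene carbon C6 and a formal positive charge on N9, and C5 carries the cyano group. In partner B the nitro group stands on C3 and a methyl group on C1. The product `C[C@@H:1]1[CH2:6][N:9](C)[C@@H:5](C#N)[C@H:3]1[N+](=O)[O-]` is a five-membered ring. C5-C3 forms and C6-C1 forms, and that closes it.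

Now the reasoning from the drawings alone. The forecaster reasoned that C6 should be the nucleophilic end of partner A, since it is an unsubstituted methylene with the formal negative charge. It thought that the cyano group would spread charge away from C5. The forecaster judged C1 to be the electrophilic carbon of the double bond, since the nitro group stands on its neighbour. From that pairing it expected C6-C1 to be the tighter contact at the saddle point, and it expected C5-C3 to be considerably longer. For the energy, the forecaster argued that such a pair of partners should react with a small positive barrier, and that the cyano group would take away only some of the nucleophilicity. Finally it expected an early saddle point, since one contact would still be long and the ring would still be open.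

We turn to the optimised saddle point, which has the endo shape and shows a single imaginary frequency of 252i cm-1. We take the bond at the methylene end of partner A to begin with, where the geometry has a C6-C1 distance of 2.28 Å at the transition state. On this contact, the forecast of 2.20 Å for C6-C1 is 0.08 Å shorter than the calculated value and counts as a hit. At the cyano-bearing end we find a C5-C3 distance of 2.63 Å. The forecast of 2.65 Å for C5-C3 is 0.02 Å longer than the calculated value and counts as a hit. For scale, the ring at the end of the path has a C6-C1 distance of 1.55 Å at the product end of the path and a C5-C3 distance of 1.58 Å.

How far have the bonds come? A word on definitions before we answer: the charges are IAO charges and the bond orders are of Wiberg's kind, in the IAO basis, at B3LYP-D3(BJ)/def2-SVP. By that count, C6-C1 has made 28% of its change in bond order at the transition state, and C5-C3 has made 14% of its change in bond order. Over the pair, the two forming bonds have made 21% of their change in bond order on average. As to where the saddle point lies on the path, the blind forecast that the transition state would be early holds: the saddle point is early.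

What passes between the two molecules at that point? In the orbitals, the gap from the HOMO of partner A to the LUMO of partner B at B3LYP-D3(BJ)/def2-SVP, 2.8 eV, is smaller than the gap from the HOMO of partner B to the LUMO of partner A at B3LYP-D3(BJ)/def2-SVP, 6.5 eV. In the charges, partner A has given up 0.20 e of charge at the transition state.

Only now do we need energies, and we state the convention once: barriers are counted from the separated molecules; unless something else is named they are given in electronic energy, in the gas phase, at ωB97M-V/def2-TZVP//B3LYP-D3(BJ)/def2-SVP. We split the barrier into what it costs to bend each partner and what the bent partners get back from each other: the 5.7 kcal/mol of electronic energy to distort partner A, the 6.0 kcal/mol of electronic energy to distort partner B and the electronic interaction energy of -18.5 kcal/mol between them add up to the barrier of -6.8 kcal/mol in electronic energy above the separated molecules at B3LYP-D3(BJ)/def2-SVP in the gas phase. How does the choice of functional bear on the number? We keep the geometry and change the method, and find a -4.2 kcal/mol barrier in electronic energy above the separated molecules at ωB97X-D/def2-SVP//B3LYP-D3(BJ)/def2-SVP in the gas phase. A second functional with the triple-zeta basis yields a -2.0 kcal/mol barrier in electronic energy above the separated molecules at M06-2X/def2-TZVP//B3LYP-D3(BJ)/def2-SVP in the gas phase. The value we came for is a -1.9 kcal/mol barrier in electronic energy above the separated molecules at ωB97M-V/def2-TZVP//B3LYP-D3(BJ)/def2-SVP in the gas phase. Set against that number, the blind forecast of 5.0 kcal/mol for the barrier in electronic energy above the separated molecules at ωB97M-V/def2-TZVP//B3LYP-D3(BJ)/def2-SVP in the gas phase lies 6.9 kcal/mol over the calculated value.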